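`COc1cccc([C:5]2=[C:8](C)[CH2:1][S:3](=O)(=O)[CH2:4]2)c1`

Let us draw the ring on the board and see what hangs on it. The ring as drawn has five atoms. S3 carries two oxygens and sits between two methylene carbons, C1 and C4. C1 is joined to C8, which bears a methyl group. C4 is joined to C5, which bears an aryl ring with a methoxy group at its meta position. C5 and C8 share the ring's double bond. So the two ends of the drawing differ: the methylene C1 stands on the methyl side, and the methylene C4 stands on the aryl side.

Which bonds have to change? C1-S3 and C4-S3 break, and S3 leaves with its two oxygens. C1-C8 rises to a double bond, C5-C4 rises to a double bond, and C8-C5 drops to a single bond. On the right of the board we write `[CH2:1]=[C:8](C)[C:5](=[CH2:4])c1cccc(OC)c1` and `O=[S:3]=O`.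

The step drawn here, read from left to right, is a cheletropic loss of sulfur dioxide from a 3-sulfolene to a diene.

What should we look for from the structures alone? The forecaster reasoned that both carbon-sulfur bonds would go in one concerted event through a single transition state. The forecaster argued that a species with only one of these bonds gone would offer no stabilisation worth having, so it expected no intermediate. It concluded that the path would run in one stage.

The aryl ring should then make the difference between the two ends. The forecaster reasoned that the new double bond between C4 and C5 would be conjugated with the aryl ring. It thought that electron density shifting toward that end would be stabilised. The methyl group on C8 was thought to help only weakly. The forecaster concluded that C4-S3 would change earlier than C1-S3.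

The forecaster judged that breaking two carbon-sulfur bonds at once would set the height of the barrier. It expected the conjugation with the aryl ring to ease that cost. The forecaster expected the transition state to sit near the middle of the path.

That leaves us with three questions for the walk: where the top lies, what its height is, and whether the two bonds go together. Now we turn to the calculation and start from the reactant end. One convention comes first: unless something else is named, an energy here is an electronic energy at B3LYP-D3(BJ)/def2-SVP in the gas phase, and a barrier is counted from the minimum at the reactant end of the path. For the bonds, the bond orders are of Wiberg's kind, in the IAO basis and the charges are IAO charges.

The two carbon-sulfur bonds are what we watch, and our first stop is at the front of the stretch.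

2% into the stretch of the path in which the bonds change, the electronic energy at B3LYP-D3(BJ)/def2-SVP in the gas phase stands at 6.2 kcal/mol above the minimum at the reactant end of the path; C1-S3 is 1.86 Å long (bond order 0.72), C4-S3 is 1.88 Å long (0.71).

Next we walk on to the top of the climb. Where does the transition state lie? The transition state lies at 54% of the stretch of the path in which the bonds change. What do the same two bonds look like at that point? 54% into the stretch of the path in which the bonds change, the electronic energy at B3LYP-D3(BJ)/def2-SVP in the gas phase stands at 19.7 kcal/mol above the minimum at the reactant end of the path; C1-S3 is 2.16 Å long (bond order 0.44), C4-S3 is 2.42 Å long (0.30).

How high is that point? In the calculation the climb comes out as a barrier of 19.7 kcal/mol in electronic energy above the minimum at the reactant end of the path at B3LYP-D3(BJ)/def2-SVP in the gas phase. Right beside it we write a barrier of 34.4 kcal/mol in electronic energy above the minimum at the reactant end of the path at ωB97M-V/def2-TZVP//B3LYP-D3(BJ)/def2-SVP in the gas phase.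

On the height of the barrier, the blind forecast of 35.0 kcal/mol for the barrier in electronic energy above the minimum at the reactant end of the path at B3LYP-D3(BJ)/def2-SVP in the gas phase came out 15.3 kcal/mol too high. The position next: the blind forecast that the transition state would be central holds: judged by how far the bond changes have come, the transition state is central.

Now we mark each carbon-sulfur bond on the same scale. C1-S3 is half changed at 56% of the stretch of the path in which the bonds change, and C4-S3 is half changed at 46% of that stretch. Do the two bonds change together or one after the other? The blind forecast that C4-S3 would change before C1-S3 along the path has the numbers leaning in its favour: they put C4-S3 ahead, though not by enough on every measure for a firm call.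

How many stages does the path have? The forecast that the path would run in one stage holds: the path runs in one stage.

One more stop, at the tail of the stretch: where do the two carbon-sulfur bonds stand there? 99% into the stretch of the path in which the bonds change, the electronic energy at B3LYP-D3(BJ)/def2-SVP in the gas phase stands at 9.4 kcal/mol above the minimum at the reactant end of the path; C1-S3 is 2.68 Å long (bond order 0.11), C4-S3 is 2.85 Å long (0.05). At 99% of that stretch the path is not yet at its end: the energy there lies 8.8 kcal/mol above the minimum at the product end of the path. The step as a whole has a reaction energy in electronic energy between the minima at the two ends of the path at B3LYP-D3(BJ)/def2-SVP in the gas phase that comes to 0.6 kcal/mol. A basis as small as def2-SVP describes oxidised sulfur poorly. For steps of this kind the more reliable ωB97M-V/def2-TZVP puts the reaction energy about 13 kcal/mol higher than B3LYP-D3(BJ)/def2-SVP does, which would make it about +14 kcal/mol for this step.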